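Question: for the addition of `C[N:4]=[O:2]` to `C[C:5]1=[CH:6]C[CH:9]=[CH:7]1`, which numbers can be quoted as the barrier of the one saddle point?

Two bonds have to be made: C6-N4 forms and C9-O2 forms. Around them the drawn structures shift as follows: C6-C5 drops to a single bond, C7-C9 drops to a single bond, N4-O2 drops to a single bond, and C5-C7 rises to a double bond. The labelled equation is `C[C:5]1=[CH:6]C[CH:9]=[CH:7]1.C[N:4]=[O:2]>>C[C:5]1=[CH:7][C@@H:9]2C[C@H:6]1[N:4](C)[O:2]2`. At the transition state the reacting atoms form a ring of six atoms, and its shape is endo. The product `CC1=C[C@@H]2C[C@H]1N(C)O2` holds both new bonds in a bicyclic frame.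

How high is the saddle point, and how does the number depend on the kind of energy and on the level of theory? A convention comes before any value: what follows is electronic energy at ωB97M-V/def2-TZVP on geometries from B3LYP-D3(BJ)/def2-SVP in the gas phase wherever nothing else is named, with each barrier counted from the separated molecules. Under this convention the computed climb is a barrier of 12.7 kcal/mol in electronic energy above the separated molecules at ωB97M-V/def2-TZVP//B3LYP-D3(BJ)/def2-SVP in the gas phase.

Now the kind of energy. Zero-point energy is the vibrational energy that a molecule keeps even in its ground vibrational state. With it included, the calculation finds a barrier of 15.4 kcal/mol in electronic energy with zero-point energy above the separated molecules at ωB97M-V/def2-TZVP//B3LYP-D3(BJ)/def2-SVP in the gas phase. The next kind is enthalpy, with a barrier of 14.2 kcal/mol in enthalpy above the separated molecules at ωB97M-V/def2-TZVP//B3LYP-D3(BJ)/def2-SVP in the gas phase. Free energy comes next, with a barrier of 28.4 kcal/mol in free energy (harmonic, 1 atm) above the separated molecules at ωB97M-V/def2-TZVP//B3LYP-D3(BJ)/def2-SVP in the gas phase. As for the size of that step, going from electronic energy to free energy (harmonic, 1 atm) at B3LYP-D3(BJ)/def2-SVP in the gas phase raises the barrier, counted from the separated molecules, by 15.7 kcal/mol. Treating the low modes differently leaves a barrier of 28.4 kcal/mol in free energy (low modes after Grimme, 1 atm) above the separated molecules at ωB97M-V/def2-TZVP//B3LYP-D3(BJ)/def2-SVP in the gas phase.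

Now the level of theory. On unchanged geometries, with the saddle point and the minima on both sides kept as optimised at B3LYP-D3(BJ)/def2-SVP, the barrier in electronic energy above the separated molecules in the gas phase comes to 3.4 kcal/mol at B3LYP-D3(BJ)/def2-SVP, 10.1 kcal/mol at M06-2X/6-311+G(d,p), 11.9 kcal/mol at M06-2X/def2-TZVP and 12.7 kcal/mol at ωB97M-V/def2-TZVP. For the first of the other levels, set against B3LYP-D3(BJ)/def2-SVP, M06-2X/6-311+G(d,p)//B3LYP-D3(BJ)/def2-SVP raises the barrier, counted from the separated molecules, by 6.7 kcal/mol, both in electronic energy in the gas phase. For the second, set against B3LYP-D3(BJ)/def2-SVP, M06-2X/def2-TZVP//B3LYP-D3(BJ)/def2-SVP raises the barrier, counted from the separated molecules, by 8.5 kcal/mol, both in electronic energy in the gas phase.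

What remains is the standard state, and the optimised saddle point then stands at a barrier of 26.5 kcal/mol in free energy (harmonic, 1 M) above the separated molecules at ωB97M-V/def2-TZVP//B3LYP-D3(BJ)/def2-SVP in the gas phase.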